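A: Start from the drawing, `[H]/N=[C:9]([CH:5]=O)/[C:6](C)=[N:7]\O`. C9 is an imine carbon that bears a formyl group, whose carbon is C5. Next to C9 sits C6, which carries a methyl group and is doubly bonded to the oxime nitrogen N7. N7 bears a hydroxyl group.

B: And the product?

A: It is `C[C:6]([N:7](O)[CH:5]=O)=[C:9]=N`. The formyl group now sits on N7. C9-C5 breaks and C5-N7 forms. C6-N7 drops to a single bond and C6-C9 rises to a double bond, so C9 ends up in the middle of a cumulated unit between C6 and the imine nitrogen.

B: Then the reacting atoms C5, C9, C6 and N7 form a ring of four atoms at the transition state. What would one expect of the sequence?

A: The forecaster reasoned that the lone pair on N7 would attack the carbonyl carbon C5 at the outset. It reasoned that C9-C5 would weaken only once the new bond was partly made. So the forecaster expected C5-N7 to change before C9-C5. It pictured a single transition state, but it expected a path in two stages, an addition and then a cleavage.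

B: And the position of the transition state, and its height?

A: The forecaster thought the product would lose conjugation, so the step should be near thermoneutral or uphill. From that it expected a late transition state. The forecaster argued that the small ring and the linear geometry demanded at C9 should make the barrier high.

B: Then let us walk the path. We need conventions before any values.

A: Two of them. On energies, energies are given in electronic energy at B3LYP-D3(BJ)/def2-SVP in the gas phase, unless something else is named, and a barrier is counted from the minimum at the reactant end of the path. On the bonds, by bond order is meant the Wiberg bond order in the IAO basis, by charge the IAO charge.

B: Take a point on the climb and look at the formyl carbon between its old partner and its new one.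

A: 26% into the stretch of the path in which the bonds change, the electronic energy at B3LYP-D3(BJ)/def2-SVP in the gas phase stands at 47.8 kcal/mol above the minimum at the reactant end of the path; C5-N7 is 2.42 Å long (bond order 0.09), C9-C5 is 1.90 Å long (0.64).

B: How do the two bonds stand in sequence along the whole path?

A: Regarding the sequence, the blind forecast that C5-N7 would change before C9-C5 along the path does not hold: along the path C9-C5 changes before C5-N7.

B: Does the path divide into separate parts?

A: The forecast that the path would run in two stages does not hold: the path runs in one stage.

B: Now the top. Where does it lie?

A: As to its position, the forecast that the transition state would be late does not hold: judged by how far the bond changes have come, the transition state is central.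

B: How high is it?

A: The calculation finds a 65.9 kcal/mol barrier in electronic energy above the minimum at the reactant end of the path at B3LYP-D3(BJ)/def2-SVP in the gas phase. A single-point energy on the same geometry yields a 69.1 kcal/mol barrier in electronic energy above the minimum at the reactant end of the path at ωB97M-V/def2-TZVP//B3LYP-D3(BJ)/def2-SVP in the gas phase.

B: Against the estimate?

A: For the height, the blind forecast of 44.0 kcal/mol for the barrier in electronic energy above the minimum at the reactant end of the path at B3LYP-D3(BJ)/def2-SVP in the gas phase came out 21.9 kcal/mol too low.

B: Finish at the product end. Look once again at C5 and its two partners.

A: 99% into the stretch of the path in which the bonds change, the electronic energy at B3LYP-D3(BJ)/def2-SVP in the gas phase stands at 25.2 kcal/mol above the minimum at the reactant end of the path; C5-N7 is 1.43 Å long (bond order 1.04), C9-C5 is 2.77 Å long (0.01).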